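Right, what do I have here? The reaction as drawn is `C[N+:3](=[CH2:2])[CH2-:4].Fc1cccc(C[C:9]#[CH:8])c1>>C[N:3]1[CH2:2][CH:8]=[C:9](Cc2cccc(F)c2)[CH2:4]1`. I take the left partner. N3 sits in the middle and bears a positive formal charge. It carries a methyl group and two methylene ends. C2 is the methylene end joined to N3 by a double bond. C4 is the methylene end joined to N3 by a single bond, and it bears a negative formal charge. Now the other partner. C8 is the terminal alkyne carbon, and it carries one hydrogen. C9 is the inner alkyne carbon. It carries a methylene group, and that group links it to a benzene ring with a fluorine in the meta position.

The step drawn here, read from left to right, is a 1,3-dipolar cycloaddition of an azomethine ylide to an alkyne.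

I compare the two sides. The product is a five-membered ring. Its members are N3, C2, C8, C9 and C4. Two new bonds must form: C2-C8 and C4-C9. C2-N3 drops to a single bond. C8-C9 is drawn triple on the left and double on the right. N3 ends up neutral, with three single bonds, and the methyl group stays on it. The fluorinated ring stays on its methylene group, which stays on C9. That settles the drawing.

Now I need numbers, and I fix their terms. Unless something else is named, barriers are counted from the complex of the two partners and given in electronic energy, in the gas phase, at B3LYP-D3(BJ)/def2-SVP. Bond orders are Wiberg bond orders in the IAO basis.

Where does the transition state lie? The transition state is reached at 24% of the stretch of the path in which the bonds change.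

How high is the barrier? The climb comes out as a 3.1 kcal/mol barrier above the complex of the two partners, in electronic energy at B3LYP-D3(BJ)/def2-SVP in the gas phase. Beside it stands a 4.3 kcal/mol barrier above the complex of the two partners, in electronic energy at ωB97M-V/def2-TZVP//B3LYP-D3(BJ)/def2-SVP in the gas phase.

I turn to C2-C8 and C4-C9. How long are they at the transition state? 24% into the stretch of the path in which the bonds change, the electronic energy at B3LYP-D3(BJ)/def2-SVP in the gas phase stands at 3.1 kcal/mol above the complex of the two partners; C2-C8 is 2.53 Å long (bond order 0.20), C4-C9 is 2.51 Å long (0.19).

Is that transition state early or late? Judged by how far the bond changes have come at the transition state, 18% on average (under 40% early, over 60% late), the transition state is early; the per cent of the stretch says where it lies on the way, which is another measure.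

Along the path the bonds change in one stage.

I stay with C2-C8 and C4-C9 and move on along the path. 73% into the stretch of the path in which the bonds change, the electronic energy at B3LYP-D3(BJ)/def2-SVP in the gas phase stands at 34.2 kcal/mol below the complex of the two partners; C2-C8 is 1.94 Å long (bond order 0.80), C4-C9 is 1.87 Å long (0.81).

The point at 73% of that stretch is not the path's end: its energy stands 45.5 kcal/mol above the minimum at the product end of the path. The calculation gives a reaction energy of -79.7 kcal/mol between the minima at the two ends of the path, in electronic energy at B3LYP-D3(BJ)/def2-SVP in the gas phase.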